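`CC/[C:2](=[C:3](\C)[N-:5][N+:7]#[C:4]C)[CH3:1]`

How far has H1 got on its way from C1 to C4 at the saddle point, and what does the crossing cost?

The step as drawn: `CC/[C:2](=[C:3](\C)[N-:5][N+:7]#[C:4]C)[CH3:1]>>CC[C:2](/[C:3](C)=[N:5]\[N:7]=[CH:4]\C)=[CH2:1]`

As drawn, from left to right, this step is a [1,6] shift of hydrogen from a methyl group, cis to the dipole on the far carbon of the vinyl group, to the nitrile carbon of an N-vinyl nitrile imine, giving an azine. This shift is one of two rival steps of this nitrile imine, and this calculation does not show it to beat the other, ring closure to a 4H-pyrazole.

Reading the drawing: C1 is the methyl carbon on C2, and it holds H1. C2 also carries an ethyl group and is double-bonded to C3, which carries a methyl group and N5. N5 bears the formal minus charge and N7 the formal plus. N7 is triple-bonded to C4, the nitrile carbon, which has a methyl group on it. H1-C4 forms and H1-C1 breaks. The rest is bookkeeping of the drawing: C1-C2 rises to a double bond, C2-C3 drops to a single bond, C3-N5 rises to a double bond, and N7-C4 goes from triple to double. Open questions: how stretched is the hydrogen between its two carbons? Has either carbon-hydrogen bond got further than the other? Does H1 carry charge across?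

The ends of the path give the scale: the calculation has H1-C1 measuring 1.11 Å at the reactant end of the path and H1-C4 measuring 1.11 Å at the product end of the path. The saddle point, with a single imaginary frequency of 1241i cm-1, shows 1.40 Å for H1-C4 and 1.33 Å for H1-C1 at the transition state.

The bond orders are of Wiberg's kind, in the IAO basis and the charges are IAO charges, at B3LYP-D3(BJ)/def2-SVP. H1-C4 stands at 44% of its change in bond order at the transition state, and H1-C1 stands at 46% of its change in bond order. At the transition state, H1-C1 and H1-C4 are about equally far along. The transition state is central, and the path runs in one stage.

What about the heavy-atom chain between the two carbons? Its carbon end has a bond order of 1.28 for C1-C2 at the transition state and a bond order of 1.45 for C2-C3. The nitrogen stretch shows a bond order of 1.31 for C3-N5 and a bond order of 1.36 for N7-N5. At the far end stands a bond order of 1.98 for N7-C4.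

And the charge on the travelling hydrogen? The computed values are H1 with a charge of 0.13 e at the reactant end of the path and H1 with a charge of 0.12 e at the transition state. The carbon that H1 leaves has C1 with a charge of -0.39 e at the reactant end of the path and C1 with a charge of -0.35 e at the transition state. The receiving carbon has C4 with a charge of -0.04 e at the reactant end of the path and C4 with a charge of 0.01 e at the transition state.

Now the height of the climb. What follows is enthalpy at PBE0-D3(BJ)/def2-SVP on geometries from B3LYP-D3(BJ)/def2-SVP in the gas phase, with each barrier counted from the minimum at the reactant end of the path, wherever nothing else is named. Level after level on the same structures (the saddle point and the minima on both sides, from B3LYP-D3(BJ)/def2-SVP), the barrier in enthalpy above the minimum at the reactant end of the path in the gas phase reads 15.4 kcal/mol at B3LYP-D3(BJ)/def2-SVP, 16.3 kcal/mol at B3LYP-D3(BJ)/def2-TZVP, 20.1 kcal/mol at M06-2X/def2-TZVP, 18.5 kcal/mol at ωB97M-V/def2-TZVP and 14.4 kcal/mol at PBE0-D3(BJ)/def2-SVP.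

Does a continuum medium move it? The barrier, counted from the reactant at its lowest located minimum, moves by 0.1 kcal/mol on the way from the gas phase into the SMD (solvation model based on density) continuum model of acetonitrile, at B3LYP-D3(BJ)/def2-SVP, in electronic energy: the two values count as about the same.

Where does the step end? The calculation closes it with a reaction energy that comes to -22.8 kcal/mol in enthalpy between the minima at the two ends of the path at PBE0-D3(BJ)/def2-SVP//B3LYP-D3(BJ)/def2-SVP in the gas phase. For steps of this kind the more reliable ωB97M-V/def2-TZVP puts the reaction energy about 8 kcal/mol lower than PBE0-D3(BJ)/def2-SVP does, which would make it about -31 kcal/mol in enthalpy for this step.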